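Let us put on the board what the two reactions share. Each starts from a ring of four atoms, three carbons and one oxygen, with a carbonyl group in the ring and an aryl group on one ring carbon. Here is the 3-cyanophenyl member, `N#Cc1cccc([C@@H:1]2[CH2:3][C:6](=O)[O:5]2)c1>>N#Cc1cccc([CH:1]=[CH2:3])c1.O=[C:6]=[O:5]`, and here the 4-bromophenyl member, `O=[C:6]1[CH2:3][C@H:1](c2ccc(Br)cc2)[O:5]1>>O=[C:6]=[O:5].Brc1ccc([CH:1]=[CH2:3])cc1`.

We follow the labels, which are the same in both. C3-C6 breaks and C1-O5 breaks. C3-C1 rises to a double bond and O5-C6 rises to a double bond. C6 and O5 leave with the carbonyl oxygen as carbon dioxide, and C1 and C3 stay behind in the alkene.

Now the one change. The group on C1 is 3-cyanophenyl in one reaction and 4-bromophenyl in the other. C1 is a reacting atom, the carbon whose bond to O5 breaks, and the aryl ring stands directly on it. The cyano group and the bromine atom stand on that aryl ring and are bonded to none of the labelled atoms.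

So we have some questions to work through. What does swapping one aryl group for the other do to the barrier? At the transition state, how far has each breaking bond come? Where does each reaction end?

We need a convention before any number goes on the board. Energies are given in electronic energy at ωB97M-V/def2-TZVP//B3LYP-D3(BJ)/def2-SVP in the gas phase, unless something else is named, and a barrier is counted from the reactant at its lowest located minimum. On the barrier itself, going from the 4-bromophenyl member to the 3-cyanophenyl member raises the barrier in electronic energy above the reactant at its lowest located minimum at ωB97M-V/def2-TZVP//B3LYP-D3(BJ)/def2-SVP in the gas phase by 1.7 kcal/mol, from 39.2 kcal/mol to 40.9 kcal/mol.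

Now we look at the two transition states, one member at a time. We also need a yardstick for how far a bond has come. Bond orders are Wiberg bond orders in the IAO basis, at B3LYP-D3(BJ)/def2-SVP. The group stands on C1. The next bond to ask about is C1-O5, with C3-C6 beside it. Which of these two is further along? At the transition state of the 3-cyanophenyl member, C1-O5 is further along than C3-C6. And on the bromine side, C1-O5 is further along than C3-C6 at the transition state of the 4-bromophenyl member.

How long are the two breaking bonds at that point, how much of their change in bond order have they made, and how evenly do they go? The two members are about the same in the C3-C6 distance, the C1-O5 distance, the mean share of their change in bond order that the two breaking bonds have made and the synchronicity, all at the transition state. Where on the path does the saddle point sit? In the calculation, the transition state is central in both members.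

Then the end of the step, with the alkene and carbon dioxide as separate molecules on the product side. Here the calculation has it that the reaction energy in electronic energy between the separate, relaxed molecules of the two sides at ωB97M-V/def2-TZVP//B3LYP-D3(BJ)/def2-SVP in the gas phase for the 4-bromophenyl member, -10.0 kcal/mol, and that for the 3-cyanophenyl member, -10.3 kcal/mol, are about the same.

One more look at the barriers, this time with the method that produced the geometries: the barrier in electronic energy above the reactant at its lowest located minimum at B3LYP-D3(BJ)/def2-SVP in the gas phase for the 3-cyanophenyl member, 34.2 kcal/mol, is higher than that for the 4-bromophenyl member, 32.0 kcal/mol.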